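`C=[C:8]1[CH:3]=[C:4]1[C-:1]=[NH2+:2]`

I start with the bonds. C4-C8 breaks. That is the one bond drawn in the reactant and gone in the product. Around it, four bonds change their order. N2-C1 drops to a single bond. C1-C4 goes from single to triple as drawn. C3-C4 drops to a single bond. C3-C8 rises to a double bond.

Now the structures. The reactant is `C=[C:8]1[CH:3]=[C:4]1[C-:1]=[NH2+:2]`. I see a three-membered carbon ring made of C8, C3 and C4. C8 carries a methylene group outside the ring. C4 carries C1, which is drawn with a negative formal charge, and C1 is doubly bonded to N2, drawn with a positive formal charge. The product is `C=[C:8]=[CH:3][C:4]#[C:1][NH2:2]`. It is an open chain. The formal charges are gone. N2 is a plain amino group on C1.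

I walk the electrons through. The pair on C1 goes into C1-C4. The pair between N2 and C1 returns to N2. C4 lets go of C8. The pair from C4-C8 ends up between C3 and C8. So C8 ends with two double bonds, one to the methylene group and one to C3. At the saddle point the reacting atoms form a ring of three atoms.

All stationary points were optimised at B3LYP-D3(BJ)/def2-SVP. The other levels are single points on those geometries.

What do I want to learn? How high is the barrier at the geometry's own level? By how much does the number differ at each other level? Which way does each shift go?

I need a convention: what follows is electronic energy at B3LYP-D3(BJ)/def2-SVP in the gas phase wherever nothing else is named, with each barrier counted from the minimum at the reactant end of the path.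

Shifts come before barriers. I begin with the level closest in name. There, in electronic energy in the gas phase, the change from B3LYP-D3(BJ)/def2-SVP to B3LYP/def2-SVP//B3LYP-D3(BJ)/def2-SVP moves the barrier, counted from the minimum at the reactant end of the path, by 0.2 kcal/mol, which counts as about the same. Next I take the next level. The calculation finds that in electronic energy in the gas phase, the change from B3LYP-D3(BJ)/def2-SVP to M06-2X/def2-TZVP//B3LYP-D3(BJ)/def2-SVP raises the barrier, counted from the minimum at the reactant end of the path, by 3.0 kcal/mol. Then the remaining level, where in electronic energy in the gas phase, the change from B3LYP-D3(BJ)/def2-SVP to ωB97M-V/def2-TZVP//B3LYP-D3(BJ)/def2-SVP raises the barrier, counted from the minimum at the reactant end of the path, by 3.9 kcal/mol.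

Now the barriers, in the same order. The ring opening has a barrier of 9.3 kcal/mol in electronic energy above the minimum at the reactant end of the path at B3LYP-D3(BJ)/def2-SVP in the gas phase. The single point next in line yields a barrier of 9.1 kcal/mol in electronic energy above the minimum at the reactant end of the path at B3LYP/def2-SVP//B3LYP-D3(BJ)/def2-SVP in the gas phase. After that comes a barrier of 12.3 kcal/mol in electronic energy above the minimum at the reactant end of the path at M06-2X/def2-TZVP//B3LYP-D3(BJ)/def2-SVP in the gas phase. The series closes with a barrier of 13.3 kcal/mol in electronic energy above the minimum at the reactant end of the path at ωB97M-V/def2-TZVP//B3LYP-D3(BJ)/def2-SVP in the gas phase.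

What about the energy between the two ends? For the opening of the ring I find a reaction energy in electronic energy between the minima at the two ends of the path at B3LYP-D3(BJ)/def2-SVP in the gas phase that comes to -29.5 kcal/mol. Next stands a reaction energy in electronic energy between the minima at the two ends of the path at B3LYP/def2-SVP//B3LYP-D3(BJ)/def2-SVP in the gas phase that comes to -30.3 kcal/mol. Then I note a reaction energy in electronic energy between the minima at the two ends of the path at M06-2X/def2-TZVP//B3LYP-D3(BJ)/def2-SVP in the gas phase that comes to -30.0 kcal/mol. The remaining entry is a reaction energy in electronic energy between the minima at the two ends of the path at ωB97M-V/def2-TZVP//B3LYP-D3(BJ)/def2-SVP in the gas phase that comes to -29.4 kcal/mol.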